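Four bonds have to change in `Cl[C:7]1=[CH:3][CH2:6][CH2:10][CH:2]=[CH:5]1.O=C1OC(=O)[CH:13]=[CH:8]1>>Cl[c:7]1[cH:3][cH:6][cH:10][cH:2][cH:5]1.O=C1OC(=O)[CH2:13][CH2:8]1`: C6-H6 and C10-H10 break, C8-H6 and C13-H10 form. The step drawn here, read from left to right, is a transfer of two hydrogens from a dihydroarene to an alkene, drawn as one step.

Read off the drawing, C6 and C10 are neighbours in the six-membered ring of `Cl[C:7]1=[CH:3][CH2:6][CH2:10][CH:2]=[CH:5]1`, each carrying the hydrogen that leaves, and C7 bears the chlorine. H6 ends on C8 and the former H10 on C13, the two carbons of the double bond in `O=C1[CH:8]=[CH:13]C(=O)O1`, and C8-C13 drops to a single bond. The ring of six carbons survives in `Cl[c:7]1[cH:3][cH:6][cH:10][cH:2][cH:5]1`, with the chlorine still on C7, and the five-membered ring of `O=C1C=CC(=O)O1` stays closed in `O=C1CCC(=O)O1`.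

The saddle point of this transfer and the minima on both sides were optimised at B3LYP-D3(BJ)/def2-SVP, and each other level discussed here is a single point on those geometries. What barrier does the geometry's own level assign to moving H6 and H10? What figure does each of the other levels attach to the same saddle point? And how far does each of those figures lie from the first?

As for the convention, what follows is electronic energy at B3LYP-D3(BJ)/def2-SVP in the gas phase wherever nothing else is named, with each barrier counted from the separated molecules. The calculation assigns the step an 18.3 kcal/mol barrier in electronic energy above the separated molecules at B3LYP-D3(BJ)/def2-SVP in the gas phase. The next level in the series yields a 21.0 kcal/mol barrier in electronic energy above the separated molecules at B3LYP-D3(BJ)/6-31G(d)//B3LYP-D3(BJ)/def2-SVP in the gas phase. The third level assigns a 21.9 kcal/mol barrier in electronic energy above the separated molecules at B3LYP-D3(BJ)/def2-TZVP//B3LYP-D3(BJ)/def2-SVP in the gas phase.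

Now the energy between the two sides of the equation, the separate reactants on the left and the separate products on the right. At the geometry's own level the computed figure is a -39.2 kcal/mol reaction energy in electronic energy between the separate, relaxed molecules of the two sides at B3LYP-D3(BJ)/def2-SVP in the gas phase. The second level of the series arrives at a -38.8 kcal/mol reaction energy in electronic energy between the separate, relaxed molecules of the two sides at B3LYP-D3(BJ)/6-31G(d)//B3LYP-D3(BJ)/def2-SVP in the gas phase. The third level assigns a -38.5 kcal/mol reaction energy in electronic energy between the separate, relaxed molecules of the two sides at B3LYP-D3(BJ)/def2-TZVP//B3LYP-D3(BJ)/def2-SVP in the gas phase.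

That leaves the barrier shifts, taken in the order used for the barriers themselves. For the second level of the series, set against B3LYP-D3(BJ)/def2-SVP, B3LYP-D3(BJ)/6-31G(d)//B3LYP-D3(BJ)/def2-SVP raises the barrier, counted from the separated molecules, by 2.7 kcal/mol, both in electronic energy in the gas phase. For the third, set against B3LYP-D3(BJ)/def2-SVP, B3LYP-D3(BJ)/def2-TZVP//B3LYP-D3(BJ)/def2-SVP raises the barrier, counted from the separated molecules, by 3.6 kcal/mol, both in electronic energy in the gas phase. Outside that comparison, ωB97M-V/def2-TZVP, which benchmarks usually find more accurate, gives this step a barrier of 29.9 kcal/mol on the same geometries.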